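What happens to the bicyclic compound in this step, and how high is its barrier?

In `O=C(c1ccc([N+](=O)[O-])cc1)[C@H]1C[C@H:2]2[CH:5]=[N:8][C@@H:7]1[N:6]=[N:4]2>>O=C(c1ccc([N+](=O)[O-])cc1)[C@H]1C[CH:2]=[CH:5][N:8]=[CH:7]1.[N:4]#[N:6]`, C2 and C7 each carry one hydrogen. Next to C2 stands a ring methylene, and next to C7 stands the ring carbon that bears the para-nitrobenzoyl group, a ketone whose carbonyl carbon is joined to a benzene ring with a nitro group.

The step drawn here, read from left to right, is a retro-Diels-Alder loss of dinitrogen from the bicyclic adduct of an azine and an alkene.

In `O=C(c1ccc([N+](=O)[O-])cc1)[C@H]1C[C@H:2]2[CH:5]=[N:8][C@@H:7]1[N:6]=[N:4]2`, C2 and C7 are the bridgeheads, and three two-atom bridges join them: N4 and N6, linked by a double bond; C5 and N8, linked by a double bond; and the saturated pair made of the methylene and the carbon bearing the para-nitrobenzoyl group. Any two of these bridges make a six-membered ring with C2 and C7. N4 is bonded to C2 and N6 to C7, while C5, which bears one hydrogen, is bonded to C2 and N8 to C7.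

In the step, C2-N4 breaks and N6-C7 breaks. N4-N6 rises to a triple bond, and the two nitrogens leave as `N#N`. C2-C5 rises to a double bond, N8-C5 drops to a single bond, and C7-N8 rises to a double bond. The remaining molecule, `O=C(c1ccc([N+](=O)[O-])cc1)[C@@H]1[CH:7]=[N:8][CH:5]=[CH:2]C1`, is a six-membered ring with N8 as its one nitrogen; C2 and C5 each bear one hydrogen on the new carbon-carbon double bond, and C7 bears one hydrogen on the new carbon-nitrogen double bond.

Barriers from the reactant at its lowest located minimum, in electronic energy, in the gas phase, on geometries optimised at B3LYP-D3(BJ)/def2-SVP.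

7.4 kcal/mol at B3LYP/def2-SVP, 7.8 kcal/mol at B3LYP-D3(BJ)/def2-SVP: this step's barrier moves by +0.4 kcal/mol between the two.

Among the 376 steps of its class computed alike the median move is +0.3 kcal/mol; between +0.1 kcal/mol and +0.6 kcal/mol lie eight of ten: this step lies inside that span.

The class's median move is small, +0.3 kcal/mol, so it is the allowance that counts; for a next step of this class computed alike, add the class's median to its barrier at B3LYP/def2-SVP and allow 0.3 kcal/mol either way for the barrier at B3LYP-D3(BJ)/def2-SVP: the sum lay that near in eight of ten or more of the steps counted.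

This step's own barriers, 7.4 kcal/mol at B3LYP/def2-SVP and 7.8 kcal/mol at B3LYP-D3(BJ)/def2-SVP, differ by 0.4 kcal/mol; the class's median added gives a sum of 7.7 kcal/mol, 0.1 kcal/mol away: within the allowance.

This step belongs to the 376 steps counted.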